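How high is the barrier of the step `[C@]12(CC[C@](CC[C@H]3C[CH:3]3)(O2)CC1)c1cc(ccc1)Oc1ccccc1.[CH:8](=[CH2:6])C(=O)OC>>C1[C@]2(O[C@@](c3cccc(c3)Oc3ccccc3)(C1)CC2)CC[C@@H]1[C@@H:3](C1)[CH2:6][CH:8]C(OC)=O`, and what reaction energy belongs to it?

C3 is a carbon of a three-membered ring in the substrate, and it carries one hydrogen and the unpaired electron. One ring neighbour of C3 is a methylene carbon. The other bears a two-carbon chain that runs to an oxygen-bridged ring system, and this system carries the phenoxyphenyl group. In the methyl acrylate, C6 is the methylene end of the double bond, and C8 carries one hydrogen and the ester group. The step is an addition of a carbon radical to an alkene bearing an acceptor group. One bond forms, C3-C6, and C6-C8 drops to a single bond. In the product the unpaired electron stands on C8, next to the ester group.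

How long is the double bond before the two partners react? The computation yields a C6-C8 distance of 1.33 Å at the start of the path. How far apart are C3 and C6 at the transition state, and how long is C6-C8 in that structure? The computed saddle point shows C3-C6 measuring 2.42 Å at the saddle point and C6-C8 measuring 1.34 Å at the transition state. In the product, the new bond and the former double bond show C3-C6 of length 1.52 Å at the path's end and C6-C8 measuring 1.48 Å at the product end of the path.

The energies remain to be answered. The zero is the partners' complex, in gas-phase free energy (298 K, 1 atm, Grimme's treatment of low modes). Coordinates and energies rest on OrbMol v2, a neural network potential. How high is the step? The addition of C3 to C6 has a barrier that comes to 5.3 kcal/mol. And what is the balance between the two sides? This step carries a -33.4 kcal/mol reaction energy from the first minimum to the last. The barrier is counted from one conformer and arrangement of the partners, and a lower one may exist. The potential imitates ωB97M-V in def2-TZVPD.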